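The structure as drawn, `C[C@H:3]1[CH:9]=[C:2](c2cc(F)cc(F)c2)[CH2:5][N:1]=[N:7]1`, is a cyclic azo compound. The ring holds six atoms: C3, C9, C2, C5, N1 and N7. N1 and N7 are doubly bonded to each other, and neither carries a substituent. N7 is joined to C3, a stereocentre that bears the methyl group and one hydrogen. N1 is joined to C5, a methylene carbon. C3 and C5 are linked through C9 and C2, which share the ring's carbon-carbon double bond. C9 carries one hydrogen, and C2 carries the difluorophenyl group. The fluorine atoms stand on the aryl ring and on no reacting atom.

Two paths lead away from this one reactant, and both expel dinitrogen. The overall change is `C[C@H:3]1[CH:9]=[C:2](c2cc(F)cc(F)c2)[CH2:5][N:1]=[N:7]1>>C/[CH:3]=[CH:9]\[C:2](c1cc(F)cc(F)c1)=[CH2:5].[N:1]#[N:7]`. C3-N7 breaks and C5-N1 breaks. N1-N7 rises to a triple bond. C3-C9 rises to a double bond, C2-C5 rises to a double bond, and C9-C2 drops to a single bond. The list of changing bonds is the same on both paths, and they go by the geometry of the new C3-C9 double bond. One path gives the Z-alkene `C=C(/C=C\C)c1cc(F)cc(F)c1`, and the other gives the E-alkene `C=C(/C=C/C)c1cc(F)cc(F)c1`.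

The forecaster pictured a flattening ring with a diene taking shape across C3, C9, C2 and C5. It reasoned that the methyl group on C3 would point outward and meet no contact on the E-alkene path. It reasoned that the same group would be pressed inward against a hydrogen on C5 on the Z-alkene path. The forecaster thought that the preference of the product side for the E-alkene would be felt in the barrier. The forecaster expected that the E-alkene path would have the lower barrier. It guessed a figure for the gap between the two barriers.

Barriers are counted from the reactant at its lowest located minimum; unless something else is named they are given in electronic energy, in the gas phase, at ωB97M-V/def2-TZVP//B3LYP-D3(BJ)/def2-SVP. On the order of the two paths, the blind forecast that the E-alkene path would have the lower barrier holds: the barrier in electronic energy above the reactant at its lowest located minimum at ωB97M-V/def2-TZVP//B3LYP-D3(BJ)/def2-SVP in the gas phase on the Z-alkene path, 17.5 kcal/mol, is higher than that on the E-alkene path, 12.1 kcal/mol. The blind forecast of 3.0 kcal/mol for the gap by which the E-alkene path would lie below the other, both barriers taken in electronic energy above the reactant at its lowest located minimum at ωB97M-V/def2-TZVP//B3LYP-D3(BJ)/def2-SVP in the gas phase, came out 2.4 kcal/mol too small.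

Taken directly, the barrier in electronic energy above the reactant at its lowest located minimum at ωB97M-V/def2-TZVP//B3LYP-D3(BJ)/def2-SVP in the gas phase of the E-alkene path lies 5.4 kcal/mol below that of the Z-alkene path, and the E-alkene path is favoured over the Z-alkene path, of the paths computed. A second pair of barriers comes from the method that supplied the geometries, and the barrier in electronic energy above the reactant at its lowest located minimum at B3LYP-D3(BJ)/def2-SVP in the gas phase on the Z-alkene path, 13.7 kcal/mol, is higher than that on the E-alkene path, 8.8 kcal/mol. The two dienes and dinitrogen lie beyond these saddle points, and the reaction energy in electronic energy between the separate, relaxed molecules of the two sides at ωB97M-V/def2-TZVP//B3LYP-D3(BJ)/def2-SVP in the gas phase on the Z-alkene path, -33.4 kcal/mol, is higher than that on the E-alkene path, -35.6 kcal/mol.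

What remains is the structure of each transition state. For this part of the discussion, bond orders are Wiberg bond orders in the IAO basis, at B3LYP-D3(BJ)/def2-SVP. Going along the Z-alkene path to its transition state, one meets lengths of 1.90 Å for C3-N7 and 1.82 Å for C5-N1 at the Z-alkene transition state. The E-alkene transition state has lengths of 1.90 Å for C3-N7 and 1.75 Å for C5-N1 at the E-alkene transition state. The two paths are about the same in the C3-N7 distance and the mean share of their change in bond order that the two breaking bonds have made, all at the transition state. The paths part at C5-N1, where C5-N1 at the Z-alkene transition state, 1.82 Å, is longer than that bond at the E-alkene transition state, 1.75 Å. A second contrast lies in the balance of the two breaking bonds: the synchronicity at the Z-alkene transition state, 0.94, is larger than that at the E-alkene transition state, 0.87.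

Does the C5-N1 distance at the transition state go along with the barrier here?

In this pair the lower barrier in electronic energy above the reactant at its lowest located minimum at ωB97M-V/def2-TZVP//B3LYP-D3(BJ)/def2-SVP in the gas phase goes with the shorter C5-N1 distance at the transition state.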